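I start from the drawing: `COC(=O)O[C:6]1=[CH:4][C@H:3](C)[S:5](=O)(=O)[CH2:1]1>>COC(=O)O[C:6](/[CH:4]=[CH:3]\C)=[CH2:1].O=[S:5]=O`.

The step drawn here, read from left to right, is a cheletropic loss of sulfur dioxide from a 3-sulfolene to a diene.

The first thing the forecaster thought was that two strong bonds to sulfur would have to stretch in one event, and that this stretching would be what the barrier pays for.

Now I read the ring myself. Five atoms make it up: S5, C1, C6, C4 and C3. C6 and C4 share the ring double bond. C3 carries a methyl group. C6 carries an oxygen, and that oxygen belongs to a carbonate group. S5 carries two oxygens and sits between C1 and C3. C1 is a methylene carbon.

I commit to the bookkeeping. C3-S5 breaks. C1-S5 breaks. C3-C4 rises to a double bond. C6-C1 rises to a double bond. C4-C6 drops to a single bond. Sulfur leaves with its two oxygens as a separate molecule. The chain left behind is a diene. C1 is one end of it, C3 with its methyl group is the other end, and the carbonate oxygen stays on C6.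

The forecaster reasoned that the methyl group on C3 should help. It reasoned that a carbon with an alkyl group would tolerate the partial positive and radical character of a lengthening bond to sulfur. The forecaster expected C3-S5 to be stretched further than C1-S5 at the transition state. It thought that the oxygen on C6 would donate electron density into the ring alkene, and it argued that this would make the pi system a better electron source. It thought that this influence would be indirect. It concluded that these two mild accelerating effects would lower the barrier a little. The forecaster judged that the two breaking bonds would be far from gone at the transition state, and that the diene would have only begun to form. It concluded that the transition state would sit midway along the path.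

Now the calculation, one question at a time. How many stages does the path have? The path runs in one stage.

How far do the atoms move apart? I take the bond to the methyl-bearing carbon. The optimised reactant has a C3-S5 distance of 1.86 Å at the reactant end of the path, and the saddle point has a C3-S5 distance of 2.46 Å at the transition state. The forecast of 2.50 Å for C3-S5 is 0.04 Å longer than the calculated value and counts as a hit.

Next, the bond to the methylene carbon. The reactant end has a C1-S5 distance of 1.84 Å at the reactant end of the path, and the saddle point has a C1-S5 distance of 2.26 Å at the transition state. The forecast of 2.30 Å for C1-S5 is 0.04 Å longer than the calculated value and counts as a hit. Side by side, C3-S5 at the transition state, 2.46 Å, is longer than C1-S5, 2.26 Å.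

Lengths are one measure. Bond orders are the next one. Bond orders are Wiberg bond orders in the IAO basis and charges are IAO charges, at B3LYP-D3(BJ)/def2-SVP. At the saddle point the two bonds to sulfur show a C3-S5 bond order of 0.27 at the transition state and a C1-S5 bond order of 0.38. The carbon framework shows a C3-C4 bond order of 1.40, a C6-C1 bond order of 1.32 and a C4-C6 bond order of 1.44.

How far has each breaking bond come? C3-S5 stands at 63% of its change in bond order. C1-S5 stands at 51% of its change in bond order. For the pair, the two breaking bonds have made 57% of their change in bond order on average. The same saddle point has a synchronicity of 0.89 at the transition state. The blind forecast that the transition state would be central holds: this is a central transition state.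

Now the charges, each beside its starting value. S5 holds a charge of 1.90 e on S5 at the reactant end of the path, and the saddle point has a charge of 1.49 e on S5 at the transition state. C1 holds a charge of -0.46 e on C1 at the reactant end of the path, and the saddle point has a charge of -0.36 e on C1 at the transition state.

That leaves the energies, and energies are given in electronic energy at ωB97M-V/def2-TZVP//B3LYP-D3(BJ)/def2-SVP in the gas phase, unless something else is named, and a barrier is counted from the reactant at its lowest located minimum. Across the whole step the calculation gives a reaction energy of 17.8 kcal/mol in electronic energy between the separate, relaxed molecules of the two sides at ωB97M-V/def2-TZVP//B3LYP-D3(BJ)/def2-SVP in the gas phase.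

Does the surrounding medium move the barrier? Going from the gas phase to the SMD (solvation model based on density) continuum model of acetonitrile at B3LYP-D3(BJ)/def2-SVP, in electronic energy, moves the barrier, counted from the reactant at its lowest located minimum, by 0.5 kcal/mol, which counts as about the same. Going from the gas phase to the SMD (solvation model based on density) continuum model of toluene at B3LYP-D3(BJ)/def2-SVP, in electronic energy, moves the barrier, counted from the reactant at its lowest located minimum, by 0.4 kcal/mol, which counts as about the same.

Last comes the height of the barrier itself. On the geometries optimised at B3LYP-D3(BJ)/def2-SVP, the saddle point's and those of the minima on both sides, the barrier in electronic energy above the reactant at its lowest located minimum in the gas phase comes to 22.9 kcal/mol at B3LYP-D3(BJ)/def2-SVP, 27.5 kcal/mol at B3LYP-D3(BJ)/def2-TZVP, 31.6 kcal/mol at M06-2X/6-311+G(d,p), 32.6 kcal/mol at ωB97X-D/6-311+G(d,p) and 37.1 kcal/mol at ωB97M-V/def2-TZVP. The blind forecast of 34.0 kcal/mol for the barrier in electronic energy above the reactant at its lowest located minimum at ωB97M-V/def2-TZVP//B3LYP-D3(BJ)/def2-SVP in the gas phase lies 3.1 kcal/mol under the calculated value.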